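Start with what sits on the reacting atoms in the reaction as drawn, `CC[c:7]1o[cH:6][cH:8][cH:9]1.c1cc(C[CH:2]=[O:4])co1>>CC[C@@:7]12O[C@@H:6]([CH:8]=[CH:9]1)[O:4][C@H:2]2Cc1ccoc1`. On the furan at left, C7 carries an ethyl group and C6 carries a hydrogen, and both are ring carbons bonded to the ring oxygen. In the aldehyde, C2 carries a hydrogen, is double-bonded to O4, and holds a methylene group that leads to a second furan ring.

The step drawn here, read from left to right, is a hetero-Diels-Alder reaction of a diene with a heterodienophile.

What changes? Two bonds form, C7-C2 and C6-O4. C2-O4 drops to a single bond. C9-C8 rises to a double bond, while C7-C9 and C8-C6 each drop to a single bond. The path here is the endo one, with a ring of six reacting atoms at the transition state.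

What would you guess from these structures alone? The forecaster reasoned that the furan would have to give up the stabilisation of its ring. It thought the carbon-oxygen pi bond of the aldehyde would be strong, with nothing on it to help. The forecaster judged that the two molecules would be a poor electronic match. Getting over the saddle point should be hard work. The forecaster expected the two new bonds to only just outweigh the lost ring stabilisation and the broken pi bond. The product should lie slightly under the two reactants.

How high is the climb, then? First the convention: unless something else is named, barriers are counted from the separated molecules and given in electronic energy, in the gas phase, at ωB97M-V/def2-TZVP//B3LYP-D3(BJ)/def2-SVP. The calculation gives a 24.2 kcal/mol barrier above the separated molecules, in electronic energy at ωB97M-V/def2-TZVP//B3LYP-D3(BJ)/def2-SVP in the gas phase. The blind forecast of 30.0 kcal/mol for the barrier in electronic energy above the separated molecules at ωB97M-V/def2-TZVP//B3LYP-D3(BJ)/def2-SVP in the gas phase lies 5.8 kcal/mol over the calculated value.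

Which other zero could you take? Two molecules can first settle into a complex, and that minimum is a starting point of its own. That zero yields a 29.8 kcal/mol barrier above the complex of the two partners, in electronic energy at ωB97M-V/def2-TZVP//B3LYP-D3(BJ)/def2-SVP in the gas phase.

Now hold the geometries fixed and change the level of theory. The barrier in electronic energy above the separated molecules in the gas phase, always with the saddle point and the minima on both sides as optimised at B3LYP-D3(BJ)/def2-SVP, comes to 22.5 kcal/mol at B3LYP-D3(BJ)/def2-SVP, 24.3 kcal/mol at M06-2X/6-311+G(d,p), 23.5 kcal/mol at ωB97X-D/def2-SVP and 24.2 kcal/mol at ωB97M-V/def2-TZVP. Take one of these pairs on its own: set against B3LYP-D3(BJ)/def2-SVP, M06-2X/6-311+G(d,p)//B3LYP-D3(BJ)/def2-SVP raises the barrier, counted from the separated molecules, by 1.8 kcal/mol; both barriers are in electronic energy in the gas phase.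

What does a surrounding continuum do? There are two models for each of two solvents to go through. Begin here: going from the gas phase to a conductor-like polarizable continuum model of acetonitrile at B3LYP-D3(BJ)/def2-SVP, in electronic energy, moves the barrier, counted from the separated molecules, by 0.1 kcal/mol: the two values count as about the same. Next, going from the gas phase to the SMD (solvation model based on density) continuum model of acetonitrile at B3LYP-D3(BJ)/def2-SVP, in electronic energy, moves the barrier, counted from the separated molecules, by 0.5 kcal/mol: the two values count as about the same. Then, going from the gas phase to a conductor-like polarizable continuum model of toluene at B3LYP-D3(BJ)/def2-SVP, in electronic energy, moves the barrier, counted from the separated molecules, by 0.1 kcal/mol: the two values count as about the same. Finally, going from the gas phase to the SMD (solvation model based on density) continuum model of toluene at B3LYP-D3(BJ)/def2-SVP, in electronic energy, moves the barrier, counted from the separated molecules, by 1.0 kcal/mol: the two values count as about the same.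

Where does the step lead? The step has a reaction energy of -0.4 kcal/mol between the separate, relaxed molecules of the two sides, in electronic energy at ωB97M-V/def2-TZVP//B3LYP-D3(BJ)/def2-SVP in the gas phase. The blind forecast of -5.0 kcal/mol for the reaction energy in electronic energy between the separate, relaxed molecules of the two sides at ωB97M-V/def2-TZVP//B3LYP-D3(BJ)/def2-SVP in the gas phase lies 4.6 kcal/mol under the calculated value. The path shows a reaction energy of 6.4 kcal/mol between the minima at the two ends of the path, in electronic energy at ωB97M-V/def2-TZVP//B3LYP-D3(BJ)/def2-SVP in the gas phase. The geometry's own level gives a reaction energy of 11.7 kcal/mol between the minima at the two ends of the path, in electronic energy at B3LYP-D3(BJ)/def2-SVP in the gas phase.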